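`C=CC[N+:7](=[CH2:6])[O-:1].Fc1ccc([C:8]#[CH:9])cc1`

I start with what stays put. Both reactions take the same alkyne, `C#Cc1ccc(F)cc1`, and in both the other partner reacts through the same three atoms: a methylene carbon C6, a nitrogen N7 and an oxygen O1. I write out the allyl reaction as drawn: `C=CC[N+:7](=[CH2:6])[O-:1].Fc1ccc([C:8]#[CH:9])cc1>>C=CC[N:7]1[CH2:6][C:8](c2ccc(F)cc2)=[CH:9][O:1]1`. C8 carries the fluorophenyl ring. C9 carries a hydrogen. Two bonds form, C6-C8 and O1-C9. C6-N7 drops to a single bond, and C8-C9 drops from a triple bond to a double bond. The drawn product has a ring of five atoms: O1, N7, C6, C8 and C9.

Now the one change. In the second reaction the partner is `[CH2:6]=[N+:7]([O-:1])c1ccccc1`. The group on N7 is a phenyl group there, and an allyl group in the first reaction. Everything else is identical. Where does that group sit? N7 takes no new bond in the drawing. N7 is bonded to C6 and to O1, and each of those takes one, so the group stands right next to both atoms that gain a bond.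

That leaves me with some questions. Does the swap on N7 move the barrier, and which way? Does one new bond come further than the other in either member? Does the end of the step shift?

I need my terms for energies: unless something else is named, an energy here is an electronic energy at ωB97M-V/def2-TZVP on geometries from B3LYP-D3(BJ)/def2-SVP in the gas phase and a barrier is counted from the separated molecules. I take the barrier now. From the allyl member to the phenyl member the barrier in electronic energy above the separated molecules at ωB97M-V/def2-TZVP//B3LYP-D3(BJ)/def2-SVP in the gas phase goes down by 1.8 kcal/mol, from 12.9 kcal/mol to 11.1 kcal/mol.

Next I go inside each transition state, and I fix my terms for bonds: by bond order is meant the Wiberg bond order in the IAO basis, by charge the IAO charge, at B3LYP-D3(BJ)/def2-SVP. Both new bonds end on a neighbour of N7, so I ask about C6-C8 and O1-C9 as a pair. Which one has come further in the allyl member? C6-C8 and O1-C9 are about equally far along at the transition state of the allyl member. I put the same question to the phenyl member. C6-C8 and O1-C9 are about equally far along at the transition state of the phenyl member.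

Where on the path do these saddle points stand? The transition state is early in both members.

I still have the progress of the forming bonds as a share, the charges on the atoms that gain a bond, and the evenness of the change. I set them side by side: the two members are about the same in the mean share of their change in bond order that the two forming bonds have made, the charge on C6, the charge on O1, the charge on C8, the charge on C9 and the synchronicity, all at the transition state.

Now the end of the step. Each member closes its five-membered ring, with its own group still on N7. The reaction energy in electronic energy between the separate, relaxed molecules of the two sides at ωB97M-V/def2-TZVP//B3LYP-D3(BJ)/def2-SVP in the gas phase for the phenyl member, -52.5 kcal/mol, is lower than that for the allyl member, -50.5 kcal/mol.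

One look remains, at the barriers from the method behind the geometries. The barrier in electronic energy above the separated molecules at B3LYP-D3(BJ)/def2-SVP in the gas phase for the allyl member, 8.3 kcal/mol, is higher than that for the phenyl member, 6.3 kcal/mol.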